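The forecaster had before it the two drawn structures, the list of bonds that change, and the level and medium of the calculation; it had no geometry and no energy. The reactant is `C[C:5](=O)[CH:7](N)[C:1](N)=[C:8]=N` and the product is `[H]/N=[C:8]([C:5](C)=O)/[C:1](N)=[CH:7]/N`. In the reactant the acetyl carbon C5 is bonded to C7, which also bears an amino group and one hydrogen. C7 is bonded to C1, which bears the second amino group, and C1 is doubly bonded to C8, the central carbon of the cumulated carbon-carbon-nitrogen unit. In the product C5 sits on C8. Between the two drawings C5-C7 breaks and C8-C5 forms. C8-C1 drops to a single bond, and C1-C7 rises to a double bond. The reacting atoms C5, C7, C1 and C8 form a ring of four atoms at the transition state.

The forecaster pictured the acetyl carbon as a bridge between the two termini of the three-carbon frame at the saddle point. It reasoned that the amino groups would help C7 to release the acetyl carbon, and that C8 would accept it readily. The forecaster thought that the carbonyl group on C5 would steady the bridging carbon. It also reasoned that a shift through a four-membered array should be costly because both partial bonds would be long. The barrier was therefore expected to be well above that of an easy rearrangement but below that of an unassisted alkyl shift. The forecaster judged that the conjugated product would lie below the reactant. For the geometry it guessed a stretched C5-C7 bond and a somewhat longer C8-C5 contact, and it expected a central transition state.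

The geometry of the saddle point comes next. The calculation gives 1.88 Å for C5-C7 and 1.94 Å for C8-C5 at the transition state. For what follows, by bond order is meant the Wiberg bond order in the IAO basis, by charge the IAO charge, at B3LYP-D3(BJ)/def2-SVP on the data set's geometries. The two bonds to the migrating carbon show a C5-C7 bond order of 0.55 at the transition state and a C8-C5 bond order of 0.46. The frame that carries them shows a C8-C1 bond order of 1.33 and a C1-C7 bond order of 1.13. On how far each of the two bonds to C5 has changed: C5-C7 stands at 41% of its change in bond order, and C8-C5 stands at 49% of its change in bond order. As a single figure for the pair, the two forming and breaking bonds have made 45% of their change in bond order on average. The charges on the three atoms of the shift come out as a charge of 0.28 e on C5, a charge of 0.03 e on C8 and a charge of -0.06 e on C7.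

The question of height remains, and it needs a convention: barriers are counted from the reactant as the data set optimised it on its own; unless something else is named they are given in electronic energy, in the gas phase, at B3LYP-D3/TZVP. The energies are the RGD1 data set's own, at B3LYP-D3/TZVP; the set assigned the saddle point to this reaction with a trained classifier and reports no path followed from it at a DFT level; bond orders and charges are ours, at B3LYP-D3(BJ)/def2-SVP on the data set's geometries. The data set lists this step in the opposite direction: the side told here as the reactant is the one that it lists as the product, and the barrier told here is counted from the data set's own energies of the saddle point and of that side. For the acetyl shift the calculation gives a barrier in electronic energy at B3LYP-D3/TZVP in the gas phase (above the reactant as the data set optimised it on its own) that comes to 42.8 kcal/mol. Between the two sides it gives a -21.4 kcal/mol reaction energy in electronic energy at B3LYP-D3/TZVP in the gas phase (between the molecules of the two sides, each as the data set optimised it on its own). The way back has a 64.3 kcal/mol reverse barrier in electronic energy at B3LYP-D3/TZVP in the gas phase (above the product as the data set optimised it on its own).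

The items of the forecast can now be taken one by one. On the breaking bond: the blind forecast of 2.00 Å for C5-C7 at the transition state is 0.12 Å longer than the calculated value and counts as a hit. On the forming bond: the forecast of 2.15 Å for C8-C5 is 0.21 Å longer than the calculated value. On the character of the saddle point: the blind forecast that the transition state would be central holds: the saddle point is central. On the height: the blind forecast of 34.0 kcal/mol for the barrier in electronic energy at B3LYP-D3/TZVP in the gas phase (above the reactant as the data set optimised it on its own) lies 8.8 kcal/mol under the calculated value.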